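What does the step `O=C/[CH:6]=[CH:2]/[CH2:9][Si:3](F)(F)F>>O=C[C@@H:6]([CH:2]=[CH2:9])[Si:3](F)(F)F` look like at its transition state, and how high is its barrier? Si3-C6 has to form and Si3-C9 has to break. C9-C2 rises to a double bond and C2-C6 drops to a single bond. As drawn, from left to right, this step is a 1,3-silyl shift of an allylsilane. Si3 carries three fluorine atoms, and these stay on it in reactant and product. C6 carries the carbonyl group, C2 stands between C6 and C9, and C9 carries two hydrogen atoms on both sides of the arrow.

How far does Si3 stand from C6 and from C9 at the transition state? In the optimised transition state, the carbonyl group is s-cis to the reacting C2-C6 double bond. The structure has Si3-C6 at 2.23 Å and Si3-C9 at 2.21 Å at the transition state and a single imaginary frequency of 306i cm-1. The two ends of the path have Si3-C9 at 1.85 Å at the reactant end of the path and Si3-C6 at 1.86 Å at the product end of the path.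

Charges are IAO charges and bond orders are Wiberg bond orders in the IAO basis, at B3LYP-D3(BJ)/def2-SVP. How far has each bond come? The two bonds to silicon carry Si3-C6 with a bond order of 0.29 at the transition state and Si3-C9 with a bond order of 0.31. Si3-C6 has made 35% of its change in bond order, and Si3-C9 has made 64% of its change in bond order. Si3-C9 is further along than Si3-C6 at the transition state. Where does the structure lie between reactant and product? On average the two forming and breaking bonds stand at 49% of their change in bond order at the transition state, and the transition state is central. The path runs in one stage. The chain of three carbons carries C9-C2 with a bond order of 1.35 at the transition state and C2-C6 with a bond order of 1.21.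

What happens to the charge on the two carbons that exchange silicon? For C9 the calculation has -0.59 e on C9 at the reactant end of the path and -0.40 e on C9 at the transition state. For C6 the values are -0.21 e on C6 at the reactant end of the path and -0.36 e on C6 at the transition state.

How high is the climb to this point? The setting, unless another is named: electronic energy, PBE0-D3(BJ)/def2-SVP//B3LYP-D3(BJ)/def2-SVP, the gas phase, with a barrier measured from the minimum at the reactant end of the path. The calculation gives a barrier of 38.6 kcal/mol above the minimum at the reactant end of the path, in electronic energy at PBE0-D3(BJ)/def2-SVP//B3LYP-D3(BJ)/def2-SVP in the gas phase. Where does the step end? The step comes out with a 5.2 kcal/mol reaction energy between the minima at the two ends of the path, in electronic energy at PBE0-D3(BJ)/def2-SVP//B3LYP-D3(BJ)/def2-SVP in the gas phase.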